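For the reaction `[CH:4]#[C:9]COc1c(OC)cc(cc1)CONC(c1[nH]ccc1)=O.c1cc(ccc1[N:7]=[N+:8]=[N-:6])OC>>c1c[nH]c(C(NOCc2ccc(c(c2)OC)OC[c:9]2[cH:4][n:7](-c3ccc(cc3)OC)[n:8][n:6]2)=O)c1`, how high does the barrier lie, and how long are C4-N7 and C9-N6 at the transition state?

The forecaster thought that the alkyne would be essentially unactivated. The forecaster was shown the drawings, the changing bonds, the method and what was asked, but no number. In the drawn reactants C4 is the terminal alkyne carbon and C9 is the internal alkyne carbon, which carries a methylene group bonded through oxygen to an aryl ring. N7 is the azide nitrogen bonded to the anisyl ring, N8 is the central azide nitrogen, and N6 is the terminal one. In the product C4-N7 and C9-N6 are new bonds, and C4, C9, N6, N8 and N7 make up the triazole ring.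

The forecaster reasoned that the oxygen-bearing methylene group would be only mildly electron-withdrawing. It reasoned that this group could not conjugate with the triple bond, so it should offer little frontier-orbital help. The methoxy group on the aryl azide was thought to have only a small effect. The remote pyrrole amide should take no part in the bond changes. The forecaster reasoned that the main cost would be bending the azide and the alkyne substituents, with little early bonding to offset it. The forecaster concluded that this bending cost would fix the barrier. The forecaster assumed that N7 would have the larger coefficient in the azide's frontier orbitals, which is right for the HOMO but mistaken for the LUMO, where N6 has the larger one. The forecaster judged that C4 would be unhindered. On both counts C4-N7 should be the shorter of the forming bonds. The bond C9-N6 at the substituted alkyne carbon should be the longer one.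

As drawn, the step is a cycloaddition of an azide to a terminal alkyne that gives the 1,4-triazole.

OrbMol v2 (a neural network potential) gave both geometries and energies. The potential approximates ωB97M-V with def2-TZVPD. A small network taught on related steps at the potential's target DFT level corrected both geometries and energies.

On the energies, the measure is gas-phase electronic energy, from the complex of both partners.

The calculation gives the step a barrier of 22.7 kcal/mol, and the blind forecast of 22.0 kcal/mol for the barrier lay 0.7 kcal/mol too low. The step has a -70.3 kcal/mol reaction energy, from one end of the path to the other. The barrier counts from a single arrangement and conformer of the partners, and a lower one is not ruled out.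

GFN2-xTB provided both the charges and the Wiberg bond orders.

The forming bonds show a C4-N7 bond order of 0.25 at the transition state and a C9-N6 bond order of 0.26. For the two alkyne carbons the saddle point has a C4-C9 bond order of 2.59. The azide chain has an N7-N8 bond order of 1.44 and an N8-N6 bond order of 2.08.

The product has C4-N7 at 1.35 Å in the path's last minimum and C9-N6 at 1.36 Å at the path's end. The optimised transition state has C4-N7 measuring 2.12 Å in the transition structure, and the forecast of 2.12 Å for C4-N7 came out right to the printed digit. The bond at C9 shows C9-N6 of length 2.15 Å at the saddle, and the guess of 2.25 Å for C9-N6 came out 0.10 Å too long.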